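`CC(C)(C)[C:9]1=[C:8](C(=O)C(F)(F)F)[C:2](=[O:5])[C:6](=[O:1])[O:7]1`

Look at two bonds, O7-C6 and C6-C2, in the reaction as drawn: `CC(C)(C)[C:9]1=[C:8](C(=O)C(F)(F)F)[C:2](=[O:5])[C:6](=[O:1])[O:7]1>>CC(C)(C)[C:9]([C:8](C(=O)C(F)(F)F)=[C:2]=[O:5])=[O:7].[C-:6]#[O+:1]`. As drawn, from left to right, this step is a loss of carbon monoxide from a furan-2,3-dione to an alpha-oxoketene.

What is the reactant? It is a five-membered ring of one oxygen and four carbons: O7, C6, C2, C8 and C9. Go round it with me. O7 is joined to C6 and to C9, C6 carries the carbonyl oxygen O1, C2 next to it carries the carbonyl oxygen O5, and C8 and C9 share the one carbon-carbon double bond of the ring. What sits on that double bond? C9 bears a tert-butyl group, and C8 bears a trifluoroacetyl group, a carbonyl with a trifluoromethyl group on it. No bond within those two groups stands among the changes.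

Which bonds break? Two do, O7-C6 and C6-C2. Both are bonds to C6, so the ring opens and C6 has O1 as its only partner. That pair is the second product, carbon monoxide, `[C-:6]#[O+:1]`: C6-O1, a double bond in the ring, is a triple bond here, with the formal negative charge on C6 and the positive charge on O1. Does a bond form between atoms that were apart? None does as drawn. O7-C9 rises to a double bond, C8-C9 drops to a single bond and C2-C8 rises to a double bond. What is new in the open chain `CC(C)(C)[C:9](=[O:7])[C:8](=[C:2]=[O:5])C(=O)C(F)(F)F`? C9 now bears O7 as a ketone oxygen, and C8 is joined by a double bond to C2, which still holds O5 as a ketene.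

On geometries from B3LYP-D3(BJ)/def2-SVP throughout: electronic energies in the gas phase, with barriers from the reactant at its lowest located minimum. This step's barrier reads 32.0 kcal/mol at B3LYP/def2-SVP and 31.3 kcal/mol at B3LYP-D3(BJ)/def2-SVP, a move by -0.7 kcal/mol. Over 219 steps of the class, computed alike, that change has a median of -0.5 kcal/mol; its middle eight tenths run from -1.0 kcal/mol to -0.2 kcal/mol: this step lies inside that span. The class's median move, -0.5 kcal/mol, is small: what counts on a next step of this class computed alike is the allowance: the barrier at B3LYP/def2-SVP with the median added came within 0.5 kcal/mol of the barrier at B3LYP-D3(BJ)/def2-SVP in eight of ten or more of these steps. On this step itself 32.0 kcal/mol with the median added gives 31.5 kcal/mol, 0.2 kcal/mol from the 31.3 kcal/mol at B3LYP-D3(BJ)/def2-SVP: within that allowance.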